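Which groups sit next to the reacting atoms, and what can be claimed from the drawing alone? Start with the reaction as drawn: `C[C:8](=[CH2:5])[C:4](F)=[CH2:9].C1COC(C[CH:1]=[O:6])O1>>C[C:8]1=[C:4](F)[CH2:9][O:6][C@H:1](CC2OCCO2)[CH2:5]1`. In the diene, a methyl group sits on C8 and a fluorine on C4, and these two atoms are joined to each other. C5 and C9 are its two methylene ends. In the aldehyde, C1 carries one hydrogen and the oxygen O6, and a methylene links it to the dioxolane ring. As drawn, from left to right, this step is a hetero-Diels-Alder reaction of a diene with a heterodienophile. The new bonds are C5-C1 and C9-O6, and a ring of six atoms closes in the product. C8-C4 rises to a double bond, while C5-C8, C4-C9 and C1-O6 each drop to a single bond.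

What would this cost, and what would it return? The forecaster reasoned that an aldehyde would be a poor dienophile without a Lewis acid. It reasoned that the carbonyl pi bond was strong and that the new carbon-oxygen bond would return less than a carbon-carbon bond. The barrier should therefore stand well above that of an all-carbon counterpart. The reaction energy should be clearly downhill, but less so than for an all-carbon case.

Any number needs its terms stated, and here, unless the sentence names something else, read every energy as electronic energy at ωB97M-V/def2-TZVP on geometries from B3LYP-D3(BJ)/def2-SVP in the gas phase and every barrier as measured from the separated molecules. How high is the saddle point on those terms? The calculation arrives at a barrier that comes to 29.0 kcal/mol in electronic energy above the separated molecules at ωB97M-V/def2-TZVP//B3LYP-D3(BJ)/def2-SVP in the gas phase. On the climb, the blind forecast of 27.0 kcal/mol for the barrier in electronic energy above the separated molecules at ωB97M-V/def2-TZVP//B3LYP-D3(BJ)/def2-SVP in the gas phase turned out 2.0 kcal/mol too low, which counts as a hit.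

Does that figure depend on where the count starts? A second possible zero is the complex of the two partners. That start yields a barrier that comes to 31.0 kcal/mol in electronic energy above the complex of the two partners at ωB97M-V/def2-TZVP//B3LYP-D3(BJ)/def2-SVP in the gas phase. How far apart do the two zeros lie where the geometries themselves were optimised? Counted from the complex of the two partners the barrier in electronic energy at B3LYP-D3(BJ)/def2-SVP in the gas phase is 4.2 kcal/mol higher than counted from the separated molecules. Keep basis-set superposition in mind: with a double-zeta basis, partners that sit close use each other's basis functions, so the complex and the saddle point both come out a few kcal/mol too low relative to the separated molecules.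

What happens if the structures stay fixed and only the method changes? Four values can be set side by side. With the saddle point and the minima on both sides kept as optimised at B3LYP-D3(BJ)/def2-SVP, the barrier in electronic energy above the separated molecules in the gas phase comes to 22.1 kcal/mol at B3LYP-D3(BJ)/def2-SVP, 30.8 kcal/mol at B3LYP/6-31G(d), 20.2 kcal/mol at PBE0-D3(BJ)/def2-SVP and 29.0 kcal/mol at ωB97M-V/def2-TZVP. For the first of the two shifts to examine, in electronic energy in the gas phase, the change from B3LYP-D3(BJ)/def2-SVP to B3LYP/6-31G(d)//B3LYP-D3(BJ)/def2-SVP raises the barrier, counted from the separated molecules, by 8.7 kcal/mol. For the second, in electronic energy in the gas phase, the change from B3LYP-D3(BJ)/def2-SVP to PBE0-D3(BJ)/def2-SVP//B3LYP-D3(BJ)/def2-SVP lowers the barrier, counted from the separated molecules, by 1.9 kcal/mol.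

Does a surrounding medium move the saddle point? With acetonitrile, going from the gas phase to a conductor-like polarizable continuum model of acetonitrile at B3LYP-D3(BJ)/def2-SVP, in electronic energy, moves the barrier, counted from the separated molecules, by 0.9 kcal/mol: the two values count as about the same; going from the gas phase to the SMD (solvation model based on density) continuum model of acetonitrile at B3LYP-D3(BJ)/def2-SVP, in electronic energy, moves the barrier, counted from the separated molecules, by 0.8 kcal/mol: the two values count as about the same. With toluene, going from the gas phase to a conductor-like polarizable continuum model of toluene at B3LYP-D3(BJ)/def2-SVP, in electronic energy, moves the barrier, counted from the separated molecules, by 0.6 kcal/mol: the two values count as about the same; going from the gas phase to the SMD (solvation model based on density) continuum model of toluene at B3LYP-D3(BJ)/def2-SVP, in electronic energy, moves the barrier, counted from the separated molecules, by 0.8 kcal/mol: the two values count as about the same.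

Where does the step lead? The path ends with a reaction energy of -20.4 kcal/mol in electronic energy between the minima at the two ends of the path at ωB97M-V/def2-TZVP//B3LYP-D3(BJ)/def2-SVP in the gas phase. The same path has a reaction energy of -19.4 kcal/mol in electronic energy between the minima at the two ends of the path at B3LYP-D3(BJ)/def2-SVP in the gas phase. The two sides show a reaction energy of -28.2 kcal/mol in electronic energy between the separate, relaxed molecules of the two sides at ωB97M-V/def2-TZVP//B3LYP-D3(BJ)/def2-SVP in the gas phase. The blind forecast of -17.0 kcal/mol for the reaction energy in electronic energy between the separate, relaxed molecules of the two sides at ωB97M-V/def2-TZVP//B3LYP-D3(BJ)/def2-SVP in the gas phase turned out 11.2 kcal/mol too high.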